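`C[N+:2]([B-:9](F)(F)[CH2:1][C:7](c1c(F)c(F)c(F)c(F)c1F)=[CH2:4])=[CH2:6]`

We have one bond to make and one to break: C4-C6 has to form and C1-B9 has to break, in `C[N+:2]([B-:9](F)(F)[CH2:1][C:7](c1c(F)c(F)c(F)c(F)c1F)=[CH2:4])=[CH2:6]>>C[N:2]([B:9](F)F)[CH2:6][CH2:4][C:7](c1c(F)c(F)c(F)c(F)c1F)=[CH2:1]`. As drawn, from left to right, this step is a transfer of the allyl group from boron to the imine carbon within the adduct of an allylborane with an imine, over a ring of six, giving an aminoborane.

Let us read the drawing slowly. C1 is the methylene on boron, and it is joined to C7, which carries the pentafluorophenyl ring and the double bond to C4. C6 is the methylene end of the imine, double-bonded to N2, and N2 is bonded to B9. The reactant carries formal charges, plus on N2 and minus on B9, and the product carries none. In the same step C7-C1 rises to a double bond, C4-C7 drops to a single bond and N2-C6 drops to a single bond. At the transition state the reacting atoms form a ring of six atoms, and its shape is a boat.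

How high is that saddle point? And when we say "the barrier", which of its several correct values do we mean? We start by fixing the convention: unless something else is named, barriers are counted from the reactant at its lowest located minimum and given in electronic energy, in the gas phase, at ωB97M-V/def2-TZVP//B3LYP-D3(BJ)/def2-SVP. The calculation gives a barrier of 20.0 kcal/mol in electronic energy above the reactant at its lowest located minimum at ωB97M-V/def2-TZVP//B3LYP-D3(BJ)/def2-SVP in the gas phase.

What happens when the vibrations enter at their zero point? Our next entry on the board is a barrier of 20.0 kcal/mol in electronic energy with zero-point energy above the reactant at its lowest located minimum at ωB97M-V/def2-TZVP//B3LYP-D3(BJ)/def2-SVP in the gas phase. And with the thermal terms of an enthalpy? We write down a barrier of 19.3 kcal/mol in enthalpy above the reactant at its lowest located minimum at ωB97M-V/def2-TZVP//B3LYP-D3(BJ)/def2-SVP in the gas phase. Now we turn to the free energy, where the board gets a barrier of 21.2 kcal/mol in free energy (harmonic, 1 atm) above the reactant at its lowest located minimum at ωB97M-V/def2-TZVP//B3LYP-D3(BJ)/def2-SVP in the gas phase. How does the treatment of the low modes enter? Beside that entry goes a barrier of 20.7 kcal/mol in free energy (low modes after Grimme, 1 atm) above the reactant at its lowest located minimum at ωB97M-V/def2-TZVP//B3LYP-D3(BJ)/def2-SVP in the gas phase.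

One choice remains. A free energy for dissolved species refers to a standard state, the fixed reference concentration at which each species is taken to be present. On the next line of the board we have a barrier of 21.2 kcal/mol in free energy (harmonic, 1 M) above the reactant at its lowest located minimum at ωB97M-V/def2-TZVP//B3LYP-D3(BJ)/def2-SVP in the gas phase. Its neighbour is a barrier of 20.7 kcal/mol in free energy (low modes after Grimme, 1 M) above the reactant at its lowest located minimum at ωB97M-V/def2-TZVP//B3LYP-D3(BJ)/def2-SVP in the gas phase.

Where does the step lead? The smaller basis gives a reaction energy of -19.6 kcal/mol in electronic energy between the minima at the two ends of the path at B3LYP-D3(BJ)/def2-SVP in the gas phase. The path ends with a reaction energy of -19.8 kcal/mol in electronic energy between the minima at the two ends of the path at ωB97M-V/def2-TZVP//B3LYP-D3(BJ)/def2-SVP in the gas phase.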